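A forecaster working on this step saw the drawn structures, the bonds that change, the level and the medium. It saw no energy, no length and no charge from the calculation. The drawn reaction is `[CH2:6]=[O+:4][O-:9].COc1cccc([CH:7]=[CH2:2])c1>>COc1cccc([C@H:7]2[O:9][O:4][CH2:6][CH2:2]2)c1`. The step drawn here, read from left to right, is a 1,3-dipolar cycloaddition of a carbonyl oxide to an alkene. Here partner A is `[CH2:6]=[O+:4][O-:9]`, which bears O4, C6 and O9, and partner B is `[CH2:2]=[CH:7]c1cccc(OC)c1`, which bears C2 and C7.

Read the drawing the way you would read any reaction scheme. In partner A the chain runs C6, O4, O9, with a formal plus on O4 and a formal minus on O9. Partner B is a vinyl group on a benzene ring: C7 carries the ring, C2 is the bare methylene end, and a methoxy group sits meta to the vinyl group. Two bonds form, C6-C2 and O9-C7. C6-O4 and C2-C7 each drop to a single bond. The product is a five-membered ring with two neighbouring oxygens in it, and the aryl group hangs on one of the ring carbons.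

The forecaster reasoned that two new single bonds would replace a weak pi system and an alkene pi bond, so the barrier should be low. The forecaster reasoned that the aryl ring should help C7 carry positive charge. It expected O9-C7 to be the more advanced of the two forming bonds and C6-C2 to stay long. The forecaster judged that both forming bonds would stay well away from their product lengths, and that the transition state should be early.

Now the calculation, one question at a time. What does the saddle point look like? The optimised transition state is the endo one, with a single imaginary frequency of 143i cm-1.

Where do the atoms of the new ring stand at that point? Begin with the carbon-carbon bond, which has C6-C2 measuring 1.54 Å at the product end of the path and C6-C2 measuring 2.50 Å at the transition state. The forecast of 2.50 Å for C6-C2 was exactly right, which counts as a hit. Then comes the carbon-oxygen bond, with O9-C7 measuring 1.43 Å at the product end of the path and O9-C7 measuring 2.56 Å at the transition state. The forecast of 2.10 Å for O9-C7 was 0.46 Å too short.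

Lengths are one ruler, and electrons in the bonds are another. Charges are IAO charges and bond orders are Wiberg bond orders in the IAO basis, at B3LYP-D3(BJ)/def2-SVP. The forming pair shows a C6-C2 bond order of 0.19 at the transition state and an O9-C7 bond order of 0.12. The two double bonds of the drawing keep a C6-O4 bond order of 1.46 and a C2-C7 bond order of 1.71.

How far have the new bonds come? C6-C2 stands at 18% of its change in bond order, and O9-C7 stands at 12% of its change in bond order. The forecast that O9-C7 would be the more advanced of the two does not hold. On average the two forming bonds stand at 15% of their change in bond order. The pair has a synchronicity of 0.80 at the transition state. Next the motion across the saddle point: of the stretching of the two forming bonds in the imaginary mode, C6-C2 makes up 74%. On the place of this structure along the path, the blind forecast that the transition state would be early holds: this is an early transition state.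

The frontier orbitals of the separate partners come next. The gap from the HOMO of partner A to the LUMO of partner B at B3LYP-D3(BJ)/def2-SVP, 5.6 eV, is larger than the gap from the HOMO of partner B to the LUMO of partner A at B3LYP-D3(BJ)/def2-SVP, 3.4 eV. Charge moves between the partners as well: partner B has given up 0.06 e of charge at the transition state, and partner A has taken up 0.06 e of charge at the transition state.

What does all of this cost? Unless something else is named, an energy here is an electronic energy at ωB97M-V/def2-TZVP on geometries from B3LYP-D3(BJ)/def2-SVP in the gas phase, and a barrier is counted from the separated molecules. Getting each partner into shape has a price, and the electronic distortion energy of partner B at B3LYP-D3(BJ)/def2-SVP in the gas phase, 1.3 kcal/mol, is smaller than that of partner A, 2.4 kcal/mol. Set against that price stands an electronic interaction energy of -10.1 kcal/mol between the two distorted partners at the transition state at B3LYP-D3(BJ)/def2-SVP in the gas phase.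

Over the step as a whole, the calculation reports a reaction energy of -70.7 kcal/mol in electronic energy between the separate, relaxed molecules of the two sides at ωB97M-V/def2-TZVP//B3LYP-D3(BJ)/def2-SVP in the gas phase. That leaves the pass itself, which can be counted in two ways. The first count comes out as a barrier of 4.3 kcal/mol in electronic energy above the complex of the two partners at ωB97M-V/def2-TZVP//B3LYP-D3(BJ)/def2-SVP in the gas phase. The second stands at a barrier of -3.6 kcal/mol in electronic energy above the separated molecules at ωB97M-V/def2-TZVP//B3LYP-D3(BJ)/def2-SVP in the gas phase. The blind forecast of 9.0 kcal/mol for the barrier in electronic energy above the separated molecules at ωB97M-V/def2-TZVP//B3LYP-D3(BJ)/def2-SVP in the gas phase was 12.6 kcal/mol too high. Counted from the separated molecules this barrier is negative: the two first bind to a complex 7.9 kcal/mol below them, and the saddle point still lies below where they started.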